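`CN(C)C(=O)[C@H:11]1[CH2:5][C@@H:10]2[CH:4]=[CH:3][C@H:9]1[CH:2]=[CH:1]2`

C10-C5 and C9-C11 are the bonds to find in this reaction: `CN(C)C(=O)[C@H:11]1[CH2:5][C@@H:10]2[CH:4]=[CH:3][C@H:9]1[CH:2]=[CH:1]2>>CN(C)C(=O)[CH:11]=[CH2:5].[cH:10]1[cH:4][cH:3][cH:9][cH:2][cH:1]1`. As drawn, from left to right, this step is a retro-Diels-Alder loss of an alkene from a bicyclooctadiene to an arene. The reactant has eight ring carbons in a bicyclic skeleton, with C9 and C10 as its two bridgeheads, each bearing one hydrogen. Three bridges run between them: C2 and C1 joined by a double bond, C3 and C4 joined by a double bond, and C11 and C5 joined by a single bond. Any two of these bridges, with the bridgeheads, close a six-membered ring. C11 carries one hydrogen and the dimethylamide group, attached through its carbonyl carbon, and C5 is a methylene; C1, C2, C3 and C4 carry one hydrogen each. As drawn, C9, C10 and C11 are stereocentres, and neither product has one. No bond has to be made between atoms that start unbonded. C10-C5 breaks, and C9-C11 breaks in the same step. C11-C5 rises to a double bond. C10-C4, C10-C1, C3-C9 and C9-C2 are single bonds in the reactant, and each gains double-bond character. C4-C3 and C2-C1, the two double bonds of the reactant, become ring bonds of the benzene. New in the products are that benzene ring of six carbons, C1, C2, C3, C4, C9 and C10, and an alkene with a methylene end at C5 and the dimethylamide group on C11. Both barriers are electronic energies in the gas phase, counted from the reactant at its lowest located minimum, on geometries from B3LYP-D3(BJ)/def2-SVP. From B3LYP-D3(BJ)/def2-SVP to B3LYP-D3(BJ)/def2-TZVP this step's barrier goes from 23.0 kcal/mol to 20.7 kcal/mol: by -2.3 kcal/mol. The class's own record, 112 steps computed alike: a median move of -2.5 kcal/mol, eight of ten from -2.8 kcal/mol to -2.1 kcal/mol: this step lies inside that span. In eight of ten or more of these steps the class's median, added to the barrier at B3LYP-D3(BJ)/def2-SVP, gave the barrier at B3LYP-D3(BJ)/def2-TZVP to within 0.4 kcal/mol: on a next step of the class computed alike allow for that much. For this step too the sum came within the allowance: 20.5 kcal/mol, 0.2 kcal/mol from its barrier at B3LYP-D3(BJ)/def2-TZVP; with nothing added the two barriers lie 2.3 kcal/mol apart; this step is itself among the 112 steps counted. With the geometries unchanged, a better level, ωB97M-V/def2-TZVP, gives this step a barrier of 30.7 kcal/mol.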